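Chlorine on one partner and a tert-butyl group on the other sit right at the reacting carbons in `O=[C:6]=[CH:4]Cl.CC(C)(C)[CH:2]=[O:8]>>CC(C)(C)[C@H:2]1[C@H:4](Cl)[C:6](=O)[O:8]1`. As drawn, from left to right, this step is a [2+2] cycloaddition of a ketene with a carbonyl compound to a beta-lactone. The ketene partner, `O=[C:6]=[CH:4]Cl`, is chloroketene: C4 carries the chlorine and one hydrogen and is doubly bonded to C6, and C6 in turn carries a doubly bonded oxygen. The carbonyl partner, `CC(C)(C)[CH:2]=[O:8]`, is an aldehyde: C2 carries one hydrogen and the tert-butyl group and is doubly bonded to O8. On the product side stands one molecule, the beta-lactone `CC(C)(C)[C@@H:2]1[O:8][C:6](=O)[C@H:4]1Cl`, with a four-membered ring. The ring atoms are C2, C4, C6 and O8. Two bonds form: C4-C2 joins the two carbons, and C6-O8 joins the central ketene carbon to the aldehyde oxygen. C4-C6 drops to a single bond, and C2-O8 drops to a single bond. C2 and C4 each now have four different groups, and the drawing fixes a configuration at each. The energies are electronic, in the gas phase; reaction energies are differences between the separate, relaxed molecules of the two sides; the geometries come from B3LYP-D3(BJ)/def2-SVP and stay the same at both levels. This step's reaction energy is -37.8 kcal/mol at B3LYP-D3(BJ)/def2-SVP and -32.1 kcal/mol at B3LYP-D3(BJ)/def2-TZVP; the shift is +5.7 kcal/mol. In this class, with 383 steps counted, the shift has its median at +6.3 kcal/mol; +5.4 kcal/mol to +7.4 kcal/mol holds eight of ten; among those counted, this step lies inside that span. Given a further step of the class, the estimate of the reaction energy at B3LYP-D3(BJ)/def2-TZVP is the value at B3LYP-D3(BJ)/def2-SVP plus 6.3 kcal/mol, allowing 1.1 kcal/mol (how far that span reaches from its median); what the margin covers is the shift's spread among the counted steps, not the error of either level. Applied to this step, the rule turns -37.8 kcal/mol into -31.5 kcal/mol (plus 6.3 kcal/mol); the value computed at B3LYP-D3(BJ)/def2-TZVP is -32.1 kcal/mol; the difference, 0.6 kcal/mol, is inside the margin.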